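`CC[N+:3](=[CH2:6])[O-:8].O=C/[CH:1]=[CH:2]/C(F)(F)F`

Five atoms make up the ring in which the bonds change: C6, N3 and O8 on one partner, C2 and C1 on the other. The step as drawn is `CC[N+:3](=[CH2:6])[O-:8].O=C/[CH:1]=[CH:2]/C(F)(F)F>>CC[N:3]1[CH2:6][C@H:2](C(F)(F)F)[C@@H:1](C=O)[O:8]1`. The step drawn here, read from left to right, is a 1,3-dipolar cycloaddition of a nitrone to an alkene.

On the left, `CC[N+:3](=[CH2:6])[O-:8]` has an ethyl group on N3, a positive formal charge on that nitrogen, a double bond from N3 to the methylene carbon C6, and a negative formal charge on O8, which is joined to N3 by a single bond. Its partner `O=C/[CH:1]=[CH:2]/C(F)(F)F` has a double bond between C1 and C2, with a formyl group on C1 and a trifluoromethyl group on C2. On the right, `CC[N:3]1[CH2:6][C@H:2](C(F)(F)F)[C@@H:1](C=O)[O:8]1` is a ring of five atoms, with N3, C6, C2, C1 and O8 in that order around it, the ethyl group still on N3, the trifluoromethyl group still on C2 and the formyl group still on C1. Two bonds form, C6-C2 and O8-C1. As drawn, C6-N3 drops to a single bond and C2-C1 drops to a single bond. The calculation follows the endo, s-cis arrangement, with the formyl group as the reference group on the alkene. Two things are open for anyone planning this reaction: where the top of the climb lies, and how the two new bonds share out the work.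

Throughout, the level is B3LYP-D3(BJ)/def2-SVP in the gas phase, the energies are given in electronic energy and a barrier is counted from the complex of the two partners, unless something else is named. The charges are IAO charges and the bond orders are of Wiberg's kind, in the IAO basis.

Take the two pairs that have to join, C6 with C2 and O8 with C1: the point at 25% of the stretch of the path in which the bonds change has an electronic energy at B3LYP-D3(BJ)/def2-SVP in the gas phase of 6.5 kcal/mol above the complex of the two partners, with 2.32 Å for C6-C2 (bond order 0.23), 2.40 Å for O8-C1 (0.14).

Where does the transition state lie? The transition state comes at 41% of the stretch of the path in which the bonds change. The climb to it comes out as a barrier of 8.3 kcal/mol at B3LYP-D3(BJ)/def2-SVP in the gas phase, in electronic energy, above the complex of the two partners. Beside it stands a barrier of 12.5 kcal/mol at ωB97M-V/def2-TZVP//B3LYP-D3(BJ)/def2-SVP in the gas phase, in electronic energy, above the complex of the two partners.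

Which of the two new bonds has come further at that saddle point? At the transition state, O8-C1 is less advanced than C6-C2. And how far have the two come between them there, early or late? Early or late is judged here by the bond orders: on average the two forming bonds have come 35% of their way at the transition state (early under 40%, late over 60%), which makes it early; the place on the way, in per cent of the stretch, is a second measure.

The path has a single stage. Do the two bonds change together or one after the other? Along the path C6-C2 changes before O8-C1. Where along the stretch does each bond reach the middle of its change? C6-C2 has made half of its change by 43% of the stretch of the path in which the bonds change, and O8-C1 has made half of its change by 70% of that stretch.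

Now look once more at C6-C2 and O8-C1: the point at 75% of the stretch of the path in which the bonds change has an electronic energy at B3LYP-D3(BJ)/def2-SVP in the gas phase of 0.1 kcal/mol below the complex of the two partners, with 1.62 Å for C6-C2 (bond order 0.87), 1.94 Å for O8-C1 (0.55). At 75% of that stretch the path is not yet at its end: the energy there lies 19.3 kcal/mol above the minimum at the product end of the path. The step as a whole has a reaction energy of -19.4 kcal/mol at B3LYP-D3(BJ)/def2-SVP in the gas phase, in electronic energy, between the minima at the two ends of the path.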